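Take a look at the reactant end of the path, with the molecule as drawn on the left of this scheme: `CO[CH:6](OC)[C:1](=[O:9])[N-:5][N+:4](C)(C)C>>CO[CH:6](OC)[N:5]=[C:1]=[O:9].C[N:4](C)C`. You have C6 carrying two methoxy groups and one hydrogen, and C6 is joined to the acyl carbon C1. C1 holds O9 by a double bond and is joined to N5, which bears the formal negative charge. N5 is joined to N4, and N4 bears the formal positive charge and three methyl groups.

Now read the right side. There C6 stands on N5, C1 is doubly bonded to both N5 and O9, and N4 is a neutral amine with its three methyl groups, a separate molecule. Compare the two sides and you can write down the bonds yourself. C6-N5 forms. C6-C1 breaks. N5-N4 breaks. C1-N5 rises to a double bond. That makes one bond forming and two breaking, and each of C6 and N5 stands in two of those three.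

As drawn, from left to right, this step is a Curtius-type rearrangement of an N-acyl aminimide, the carbon group passing from the acyl carbon to nitrogen as the tertiary amine leaves.

The atoms to follow from here on are C6, C1, N5 and N4. Energies and bond orders come in now. Unless something else is named, an energy here is an electronic energy at B3LYP-D3(BJ)/def2-SVP in the gas phase, and a barrier is counted from the minimum at the reactant end of the path. As for the bonds, charges are IAO charges and bond orders are Wiberg bond orders in the IAO basis.

Now put your eye on C6 with its neighbours C1 and N5, and on N4 next to N5. At 2% of the stretch of the path in which the bonds change the electronic energy at B3LYP-D3(BJ)/def2-SVP in the gas phase is 9.5 kcal/mol above the minimum at the reactant end of the path, with C6-N5 at 2.42 Å (bond order 0.02), C6-C1 at 1.62 Å (0.84), N5-N4 at 1.64 Å (0.84).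

From that point your route leads to the saddle point. Where does the transition state lie? The transition state comes at 32% of the stretch of the path in which the bonds change. And how far have the three bonds come there? The three forming and breaking bonds have made 44% of their change in bond order at the transition state, on average: by that measure (under 40% early, over 60% late) it is central; where it lies on the way, in per cent of the stretch, is another measure.

How high is the transition state? The calculation gives a barrier of 25.4 kcal/mol in electronic energy above the minimum at the reactant end of the path at B3LYP-D3(BJ)/def2-SVP in the gas phase. Beside it stands a barrier of 33.4 kcal/mol in electronic energy above the minimum at the reactant end of the path at ωB97M-V/def2-TZVP//B3LYP-D3(BJ)/def2-SVP in the gas phase.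

You have two breaking bonds and one forming bond to keep apart. Do they change together or one after the other? Along the path C6-N5 lags behind N5-N4. And for the other breaking bond, along the path C6-C1 changes before C6-N5.

Now look once more at N4 and at C6, on the other side of the saddle point. At 51% of the stretch of the path in which the bonds change the electronic energy at B3LYP-D3(BJ)/def2-SVP in the gas phase is 17.0 kcal/mol above the minimum at the reactant end of the path, with C6-N5 at 2.21 Å (bond order 0.27), C6-C1 at 2.14 Å (0.18), N5-N4 at 2.38 Å (0.05). The point at 51% of that stretch is not the path's end: its energy stands 52.2 kcal/mol above the minimum at the product end of the path. The step as drawn comes out with a reaction energy of -35.2 kcal/mol in electronic energy between the minima at the two ends of the path at B3LYP-D3(BJ)/def2-SVP in the gas phase.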